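We begin at the reactant end of the path, with every bond as drawn, and I want you to read the structures yourself. Here is the reaction: `C/[C:4](=[N:2]\C1CC1)[N-:6][N+:5]#[C:8]C(F)F>>C[c:4]1[n:2](C2CC2)[c:8](C(F)F)[n:5][n:6]1`. As drawn, from left to right, this step is a ring closure of an N-imidoyl nitrile imine to a 4H-1,2,4-triazole.

Take the left side atom by atom. C4 carries the methyl group, and you see it double-bonded to N2, which carries the cyclopropyl ring. C4 is also single-bonded to N6, the atom with the formal negative charge. N6 is joined to N5, the atom with the formal positive charge, and N5 is triple-bonded to C8, which carries the difluoromethyl group. So the open chain runs from N2 through C4, N6 and N5 to C8, and its two ends are N2 and C8.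

Now the right side. You find a five-membered ring with the methyl, cyclopropyl and difluoromethyl groups as substituents. Its ring atoms are C4, N2, C8, N5 and N6, and the two formal charges are gone. Compare the two sides and you can name the new bond: C8-N2 forms, and it closes the ring.

To follow the bonds along the path you need one convention: by bond order is meant the Wiberg bond order in the IAO basis. Place the double bonds of the drawn ring between C4 and N6 and between C8 and N5. Then N6-C4 rises to a double bond, C4-N2 drops to a single bond, and C8-N5 drops to a double bond.

For the energies, here the level is B3LYP-D3(BJ)/def2-SVP in the gas phase, energies are told in electronic energy and a barrier is measured from the minimum at the reactant end of the path, save where something else is named. The path has a single stage. Keep your eye on C8 and N2 as we walk it.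

Where does the transition state lie? The transition state is reached at 7% of the stretch of the path in which the bonds change. How far has the forming bond C8-N2 moved in bond order there? At the transition state the forming bond stands at 7% of its change in bond order; under 40% counts as early and over 60% as late, so it is early; the per cent of the stretch measures something else, the place on the way. Now look at C8-N2. Once 7% of the stretch of the path in which the bonds change lies behind, the electronic energy at B3LYP-D3(BJ)/def2-SVP in the gas phase has come to 3.5 kcal/mol above the minimum at the reactant end of the path; C8-N2 measures 2.57 Å (bond order 0.15).

How high is the barrier? The climb comes out as a 3.5 kcal/mol barrier in electronic energy above the minimum at the reactant end of the path at B3LYP-D3(BJ)/def2-SVP in the gas phase. Beside it stands a 3.3 kcal/mol barrier in electronic energy above the minimum at the reactant end of the path at ωB97M-V/def2-TZVP//B3LYP-D3(BJ)/def2-SVP in the gas phase.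

When does C8-N2 reach the middle of its change? C8-N2 is half changed at 57% of the stretch of the path in which the bonds change. Look at C8-N2 once more at the close of the stretch in which the bonds change. Once 100% of the stretch of the path in which the bonds change lies behind, the electronic energy at B3LYP-D3(BJ)/def2-SVP in the gas phase has come to 43.3 kcal/mol below the minimum at the reactant end of the path; C8-N2 measures 1.47 Å (bond order 1.13). From the point at 100% of that stretch the energy has 16.3 kcal/mol yet to fall to the minimum at the product end of the path. For the step, the calculation gives a reaction energy of -59.6 kcal/mol in electronic energy between the minima at the two ends of the path at B3LYP-D3(BJ)/def2-SVP in the gas phase. On the same geometries the more reliable ωB97M-V/def2-TZVP gives this step a reaction energy of -66.8 kcal/mol.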